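I start with the drawing: `CS[C:7](=[S:3])[O:1][c:2]1cccc(OC(C)C)c1>>CS[C:7]([S:3][c:2]1cccc(OC(C)C)c1)=[O:1]`. C7 carries a methylthio group, a double bond to S3 and a single bond to O1. O1 links C7 to C2, and C2 is a carbon of a benzene ring. That ring also bears an isopropoxy group, meta to C2. On the right-hand side, C2 sits on S3 and O1 is the double-bonded atom on C7. C7 keeps its methylthio group. The ring keeps its isopropoxy group.

Now I read the two sides against each other. C2-S3 forms. C2-O1 breaks. O1-C7 rises to a double bond. C7-S3 drops to a single bond.

As drawn, from left to right, this step is a 1,3 shift of an aryl group from oxygen to sulfur in O-aryl thiono compounds.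

The drawing gives me no energies, so I set out what is open. How high is the saddle point between these two minima? What energy separates the two ends? How far does each number differ from one level to the next?

I commit to one set of structures. The saddle point and the minima on both sides are optimised at B3LYP-D3(BJ)/def2-SVP. Every other level is a single point on those structures.

The setting, unless another is named: electronic energy, B3LYP-D3(BJ)/def2-SVP, the gas phase, with a barrier measured from the reactant at its lowest located minimum.

I begin with the level of the geometry itself. The step has to pass a 41.5 kcal/mol barrier above the reactant at its lowest located minimum, in electronic energy at B3LYP-D3(BJ)/def2-SVP in the gas phase. Across the whole step, the calculation finds a -13.4 kcal/mol reaction energy between the reactant and the product, each at its lowest located minimum, in electronic energy at B3LYP-D3(BJ)/def2-SVP in the gas phase. Those two numbers are my baseline.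

I keep the structures and turn to B3LYP/6-31G(d). What barrier belongs to this saddle point there? The step now carries a 40.1 kcal/mol barrier above the reactant at its lowest located minimum, in electronic energy at B3LYP/6-31G(d)//B3LYP-D3(BJ)/def2-SVP in the gas phase. How far is that from my baseline? Going from B3LYP-D3(BJ)/def2-SVP to B3LYP/6-31G(d)//B3LYP-D3(BJ)/def2-SVP, in electronic energy in the gas phase, lowers the barrier, counted from the reactant at its lowest located minimum, by 1.4 kcal/mol. And the two ends? They are separated by a -13.0 kcal/mol reaction energy between the reactant and the product, each at its lowest located minimum, in electronic energy at B3LYP/6-31G(d)//B3LYP-D3(BJ)/def2-SVP in the gas phase.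

I move on to M06-2X/6-31G(d). What does the same saddle point give now? The step carries a 46.3 kcal/mol barrier above the reactant at its lowest located minimum, in electronic energy at M06-2X/6-31G(d)//B3LYP-D3(BJ)/def2-SVP in the gas phase. I check the distance from my baseline again. Going from B3LYP-D3(BJ)/def2-SVP to M06-2X/6-31G(d)//B3LYP-D3(BJ)/def2-SVP, in electronic energy in the gas phase, raises the barrier, counted from the reactant at its lowest located minimum, by 4.8 kcal/mol. The two ends are separated by a -11.6 kcal/mol reaction energy between the reactant and the product, each at its lowest located minimum, in electronic energy at M06-2X/6-31G(d)//B3LYP-D3(BJ)/def2-SVP in the gas phase.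

One level remains, PBE0-D3(BJ)/def2-TZVP. What barrier does it give? The step carries a 39.9 kcal/mol barrier above the reactant at its lowest located minimum, in electronic energy at PBE0-D3(BJ)/def2-TZVP//B3LYP-D3(BJ)/def2-SVP in the gas phase. The two ends are separated by a -15.6 kcal/mol reaction energy between the reactant and the product, each at its lowest located minimum, in electronic energy at PBE0-D3(BJ)/def2-TZVP//B3LYP-D3(BJ)/def2-SVP in the gas phase. I finish with the distance from my baseline. Going from B3LYP-D3(BJ)/def2-SVP to PBE0-D3(BJ)/def2-TZVP//B3LYP-D3(BJ)/def2-SVP, in electronic energy in the gas phase, lowers the barrier, counted from the reactant at its lowest located minimum, by 1.6 kcal/mol.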